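Bonds to make and break stand in the drawn reaction `COCN=[C:9]=[N:6]COC.C[C:2](=[O:1])[OH:5]>>COC/N=[C:9](/[NH:6]COC)[O:1][C:2](C)=[O:5]`: N6-H5 and C9-O1 form, and O5-H5 breaks. The step drawn here, read from left to right, is an addition of a carboxylic acid to a carbodiimide over a ring of six, giving the O-acylisourea. The carbodiimide has C9 at its centre, with two double bonds, one to N6 and one to an unlabelled nitrogen, and C9 carries no other substituent. Each of these nitrogens bears a methoxymethyl group, a methylene carbon joined to an ether oxygen that ends in a methyl group. The other molecule is acetic acid: C2 carries a methyl group, a double bond to O1 and a single bond to O5, and O5 holds H5. The oxygen that bonds to C9 is the carbonyl oxygen O1, and H5 passes from the hydroxyl oxygen O5 to N6. N6-C9 drops to a single bond, O1-C2 drops to a single bond, and C2-O5 rises to a double bond. In the product, C9 is bonded to O1, to N6 and, by a double bond, to the unlabelled nitrogen, while N6 carries the former H5 and its methoxymethyl group. Every barrier is taken from the separated molecules; the structures are the gas-phase ones throughout, and a solvent model is laid on them in single-point calculations; every barrier here is an electronic energy at B3LYP-D3(BJ)/def2-SVP. For this step the calculation gives a barrier of 6.1 kcal/mol in a conductor-like polarizable continuum model of acetonitrile and of 7.2 kcal/mol in the SMD (solvation model based on density) continuum model of acetonitrile, a shift of +1.1 kcal/mol with the change of model. In the class as counted, 47 steps, the median shift of the barrier is +0.9 kcal/mol; eight of ten lie between +0.6 kcal/mol and +1.2 kcal/mol; this step belongs to those counted and lies within that span. Should a further step of the class come up, the barrier in the conductor-like model of acetonitrile plus 0.9 kcal/mol serves as the estimate of the one in the SMD model of acetonitrile; the margin that goes with the estimate is 0.3 kcal/mol, the span's greatest distance from the median; no error of a continuum model is in that margin, only the spread of the shift. Worked through for this step, 6.1 kcal/mol plus 0.9 kcal/mol equals 7.0 kcal/mol, beside 7.2 kcal/mol computed in the SMD model of acetonitrile; the gap, 0.2 kcal/mol, lies inside the margin; with nothing added the gap would be 1.1 kcal/mol. On the same geometries the more reliable ωB97M-V/def2-TZVP puts this step's gas-phase barrier 6.1 kcal/mol higher than B3LYP-D3(BJ)/def2-SVP does.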